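Which bonds change in `C[C@@H:1]1[O:4][CH:7]=[C:5]1c1ccoc1>>C/[CH:1]=[C:5](/c1ccoc1)[CH:7]=[O:4]`, and how high is the barrier of this step? The step drawn here, read from left to right, is a four-electron ring opening of a 2H-oxete. The one bond to be broken is O4-C1. O4-C7 rises to a double bond, C5-C1 rises to a double bond, and C7-C5 drops to a single bond.

The reactant is a four-membered ring of three carbons and one oxygen, and it holds one carbon-carbon double bond. C1 is the saturated ring carbon. It bears a methyl group and one hydrogen, it is a stereocentre as drawn, and its two ring neighbours are O4 and C5. O4 is the ring oxygen, bonded to C1 and to C7 by single bonds. C7 bears one hydrogen and stands at one end of the ring double bond, C7-C5. C5 stands at the other end of that double bond and carries the furan ring, attached through a beta carbon of the furan. The methyl group and the furan ring keep all their own bonds in the drawn product.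

The ring is gone in the product, an open chain: C7, with its hydrogen, is now an aldehyde carbon bearing O4 as its carbonyl oxygen, and C1, with its methyl group and hydrogen, is now an alkene carbon double-bonded to C5, which bears the furan ring and C7. The stereocentre at C1 has given way to a drawn alkene geometry, with the methyl group and C7 cis across C5-C1.

Gas phase, electronic energies, barriers from the reactant at its lowest located minimum; the geometries come from B3LYP-D3(BJ)/def2-SVP. At B3LYP-D3(BJ)/def2-SVP this step's barrier is 29.4 kcal/mol, at B3LYP-D3(BJ)/def2-TZVP 27.9 kcal/mol: a move by -1.5 kcal/mol. That move has a median of -1.8 kcal/mol in its class (206 steps computed alike) and runs from -2.4 kcal/mol to -1.3 kcal/mol in eight of ten: this step lies inside that span. Add the class's median to a barrier at B3LYP-D3(BJ)/def2-SVP: in eight of ten or more of these steps the sum lay within 0.6 kcal/mol of the barrier at B3LYP-D3(BJ)/def2-TZVP; on a next step of the class allow for as much. For this step too the sum came within the allowance: 27.6 kcal/mol, 0.3 kcal/mol from its barrier at B3LYP-D3(BJ)/def2-TZVP; without the median added the miss is 1.5 kcal/mol; this step is itself among the 206 steps counted.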